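Bonds to make and break, read off `C1[CH2:3][CH:5]1[CH2:6][CH:7]=[O:1]>>C1[CH:3]=[CH:5]1.[OH:1][CH:7]=[CH2:6]`: O1-H3 forms, C3-H3 and C6-C5 break. Sorted by what happens to the bonds, this step stands with steps that start from one molecule, from two public data sets, recomputed alike, in which likewise a hydrogen-oxygen bond forms, a carbon-carbon bond breaks, a carbon-hydrogen bond breaks, two carbon-carbon single bonds become double bonds and a carbon-oxygen double bond becomes a single bond. For the class it counts which bonds change and which of them share an atom, nothing else in the molecule; no member has more than 10 non-hydrogen atoms.

Note to self on the drawing. The reactant `[O:1]=[CH:7][CH2:6][CH:5]1C[CH2:3]1` is cyclopropylacetaldehyde: a three-membered carbon ring and an aldehyde, linked through the methylene C6. C7 is the aldehyde carbon, with its double bond to O1, one hydrogen and C6. C5 is the ring carbon that bears the side chain and one hydrogen. C3, its ring neighbour, is a methylene, and H3 is one of its two hydrogens. The third ring carbon carries no label and is a methylene too. At the saddle point the reacting atoms form a ring of six atoms: O1, C7, C6, C5, C3 and H3. Cutting C6-C5 splits the molecule in two. One fragment is cyclopropene `[CH:5]1=[CH:3]C1`: C5-C3 rises to a double bond inside the three-membered ring, and C3 and C5 now bear one hydrogen each. The other is vinyl alcohol `[CH2:6]=[CH:7][OH:1]`: C7-C6 rises to a double bond, O1-C7 drops to a single bond, O1 now bears the former H3 as a hydroxyl group, and C6 is a terminal methylene.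

Counted from the minimum at the reactant end of the path: electronic energies, gas phase, geometries from B3LYP-D3(BJ)/def2-SVP throughout. This step's barrier reads 71.1 kcal/mol at B3LYP-D3(BJ)/def2-SVP and 74.8 kcal/mol at ωB97M-V/def2-TZVP, a move by +3.7 kcal/mol. Of its class 32 steps are computed alike: for them that move has a median of +6.4 kcal/mol, and eight of ten lie between +4.3 kcal/mol and +8.1 kcal/mol: this step lies under the lower end of that span. Take the barrier at B3LYP-D3(BJ)/def2-SVP of a next step computed alike and add the median of its class; the barrier at ωB97M-V/def2-TZVP should lie within 2.1 kcal/mol of that: in the class itself that held for eight of ten or more of the steps. With nothing added this step's barriers at B3LYP-D3(BJ)/def2-SVP and at ωB97M-V/def2-TZVP lie 3.7 kcal/mol apart; the class's median added gives a sum of 77.5 kcal/mol, 2.7 kcal/mol away: outside the allowance. This step is one of the 32 steps counted.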